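Start with the groups on and next to the reacting atoms, as drawn in `C[S@@:7](=[O:9])[C:6](C)(C)[CH2:5]C1CC1>>C[S:7][OH:9].C[C:6](C)=[CH:5]C1CC1`. The step drawn here, read from left to right, is a sulfoxide syn elimination. On the left stands one molecule, the sulfoxide `C[S@@:7](=[O:9])[C:6](C)(C)[CH2:5]C1CC1`. Its sulfur, S7, carries a methyl group, the doubly bonded oxygen O9 and the carbon C6. C6 carries two methyl groups and is also bonded to C5. C5 is a methylene carbon with a cyclopropyl group on it, and H5 is one of its two hydrogens. On the right stand two molecules. The first is `C[S:7][OH:9]`, in which a methyl group sits on S7, a single bond joins S7 to O9, and O9 carries the former H5. The second is the alkene `C[C:6](C)=[CH:5]C1CC1`, with two methyl groups on C6, and with the cyclopropyl group and one hydrogen on C5. H5-O9 is the new bond on the product side. H5-C5 breaks, as H5 passes from C5 to O9. C6-S7 breaks as well, and this parts the sulfur-containing product from the alkene. C5-C6 rises to a double bond. Both levels are run on one set of geometries, from B3LYP-D3(BJ)/def2-SVP; reaction energies are differences between the separate, relaxed molecules of the two sides; all energies are electronic energies in the gas phase. For this step the calculation gives a reaction energy of 11.6 kcal/mol at B3LYP-D3(BJ)/def2-SVP and of 17.6 kcal/mol at ωB97M-V/def2-TZVP; that is a shift of +6.0 kcal/mol. In this class, with 121 steps counted, the shift has a median of +6.0 kcal/mol, eight of ten from +4.6 kcal/mol to +7.3 kcal/mol; this step, one of those counted, lies inside that span. Given a further step of the class, its reaction energy at B3LYP-D3(BJ)/def2-SVP plus 6.0 kcal/mol stands for the one at ωB97M-V/def2-TZVP, give or take 1.4 kcal/mol (how far that span reaches from its median); the margin tells how well the one level can stand in for the other in this class, not how accurate either is. On this step 11.6 kcal/mol plus 6.0 kcal/mol gives 17.6 kcal/mol, which is the value computed at ωB97M-V/def2-TZVP to the tenth; without the median shift the two values lie 6.0 kcal/mol apart.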